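In the step `N#C[C:11]1=[C:4](C#N)[C@@:5]2(c3ccccc3Cl)[CH:2]=[CH:10][C@@H:7]1[CH2:8][CH2:1]2>>N#C[c:11]1[c:4](C#N)[c:5](-c2ccccc2Cl)[cH:2][cH:10][cH:7]1.[CH2:8]=[CH2:1]`, which bonds have to be made and broken, starting from C5-C1 and C7-C8, and what molecules stand on the two sides?

The step drawn here, read from left to right, is a retro-Diels-Alder loss of an alkene from a bicyclooctadiene to an arene.

C5-C1 and C7-C8 are the two bonds that break, and both are gone on the product side. No two atoms that stand apart in the reactant are joined in the products; what is new lies in bonds between atoms already linked. C8-C1, a single bond in the reactant, rises to a double bond, and these two methylene carbons make up the ethene molecule on the product side.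

The reactant is one bicyclic molecule with C5 and C7 as its bridgeheads. Three two-carbon bridges link them: C4 and C11 form one, C2 and C10 another, and C1 and C8 the remaining one.

The other product is an arene with a six-membered carbon ring. Its ring atoms are C5, C4, C11, C7, C10 and C2. C5-C4, C5-C2, C11-C7 and C7-C10, single bonds in the reactant, gain double-bond character in that ring. C4-C11 and C10-C2, drawn double in the reactant, become ring bonds of the arene.

At the reacting atoms, C5 carries an ortho-chlorophenyl group and C7 a hydrogen. C4 and C11 each carry a cyano group, and C2 and C10 each a hydrogen. C1 and C8 each carry two hydrogens.

A reaction energy here is the product side's energy less the reactant side's, taken between the separate, relaxed molecules of the two sides; throughout this class one molecule becomes two; everything here is at B3LYP-D3(BJ)/def2-SVP in the gas phase, the geometries and harmonic frequencies too. This step's reaction energy: 0.6 kcal/mol in electronic energy, -4.0 kcal/mol with zero-point energy; the correction is -4.6 kcal/mol. Splitting one molecule into two turns some vibrations into free motion; each vibration holds zero-point energy even at absolute zero, and the product side carries less of that energy. Across all classes, over 8,144 computed steps in which one molecule becomes two (none larger than 24 non-hydrogen atoms), the corrections have their median at -3.8 kcal/mol; -5.0 kcal/mol to -2.4 kcal/mol holds four in five; for any such step of a class not counted here: take 3.8 kcal/mol off its electronic reaction energy; margin 1.4 kcal/mol. Narrowed to this class (149 counted steps) the median correction is -4.4 kcal/mol and four in five fall between -4.9 kcal/mol and -3.6 kcal/mol; this step's own correction lies inside that range. The reaction energy with zero-point energy of a further step of this class is estimated by its electronic reaction energy less 4.4 kcal/mol, the margin being 0.8 kcal/mol, as far as that range reaches from the median; neither margin says how accurate a reaction energy is at this level: each measures the spread of the correction. For this step the coarser estimate is -3.2 kcal/mol, the computed value -4.0 kcal/mol: 0.8 kcal/mol away, inside the coarser rule's margin of 1.4 kcal/mol. By the class's rule the estimate is 0.6 kcal/mol less 4.4 kcal/mol, or -3.8 kcal/mol: a gap of 0.2 kcal/mol to the computed -4.0 kcal/mol, inside that rule's margin of 0.8 kcal/mol; here the class's rule comes nearer.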